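`F[C:2]F.COC(=O)[C:8](Br)=[CH2:3]`

Which bonds have to be made and which broken among C2, C3 and C8 in `F[C:2]F.COC(=O)[C:8](Br)=[CH2:3]>>COC(=O)[C@:8]1(Br)[C:2](F)(F)[CH2:3]1`?

The step drawn here, read from left to right, is an addition of a singlet carbene to an alkene (cyclopropanation).

C2-C3 and C2-C8 are the two bonds to be made, and C2 is the atom they share. No bond breaks outright between the two sides: C3-C8, the double bond of the alkene, drops to a single bond.

What are the two molecules on the left? `F[C:2]F` is difluorocarbene: C2 carries two fluorine atoms, has no bond to any other atom and bears no formal charge as drawn. `[CH2:3]=[C:8](Br)C(=O)OC` is an alkene with an ester on it. C3 is its methylene end, with two hydrogen atoms. C8, the other alkene carbon, carries a bromine atom and the methyl ester group, whose carbonyl carbon is bonded directly to C8.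

What stands on the right? There is one molecule, `COC(=O)[C@@]1(Br)CC1(F)F`, and it is a cyclopropane, with a three-membered ring made of carbon atoms alone.

What is new at the reacting atoms? C2 now has four bonds, two of them to fluorine, and it is the ring's difluorinated corner. C8 has become a stereocentre with four different substituents, and the drawing fixes one configuration there, while neither molecule on the left has a stereocentre.

Both reaction energies are taken between the separate, relaxed molecules of the two sides, the reactant side's energy being taken off the product side's; a single level serves throughout, B3LYP-D3(BJ)/def2-SVP in the gas phase, for geometries and harmonic frequencies too; in this class two molecules become one; 298.15 K, every species an ideal gas at 1 atm. For this step the calculation gives a reaction energy of -51.4 kcal/mol in electronic energy and of -35.1 kcal/mol in free energy: its correction is +16.3 kcal/mol. Two molecules end as one, so free motion has turned into vibration: the entropy term alone comes to +13.5 kcal/mol; zero-point energy and thermal enthalpy make up the other +2.8 kcal/mol of the correction. Over all 22,021 computed steps in which two molecules become one, whatever their class, none larger than 28 non-hydrogen atoms, the correction has a median of +18.1 kcal/mol, and four in five lie between +16.1 kcal/mol and +19.7 kcal/mol; a step of an unknown class can go by this: add 18.1 kcal/mol to its electronic reaction energy, give or take 2.0 kcal/mol. That margin comes from the classes counted, most of them cycloadditions, and does not hold for every class: many steps that join two molecules add only about 15 kcal/mol. In this one class 134 steps are counted: median correction +16.7 kcal/mol, four fifths of them between +16.1 kcal/mol and +17.2 kcal/mol; the step told here stands inside that range. The finer rule puts the reaction energy in free energy of a further step of the class at its electronic reaction energy plus 16.7 kcal/mol, margin 0.6 kcal/mol (how far that range reaches from its median); a margin here is on the correction alone, not on the reaction energy's own accuracy. For this step the count of molecules alone leads to -33.3 kcal/mol, the calculation to -35.1 kcal/mol: a gap of 1.8 kcal/mol, inside the count's margin of 2.0 kcal/mol. With the class's median instead, -51.4 kcal/mol plus 16.7 kcal/mol makes -34.7 kcal/mol, 0.4 kcal/mol away from the computed -35.1 kcal/mol, inside the class's margin of 0.6 kcal/mol; the nearer estimate is the class's.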